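The bonds to be made and broken stand in `C[NH:6][CH:1](C)[CH:7](C)[C:2](N)=[CH2:8]>>C/[CH:7]=[C:2](/N)[CH3:8].C/[N:6]=[CH:1]\C`: C8-H6 forms, and N6-H6 and C1-C7 break. A class here gathers steps in which the same bonds change; in this step a carbon-hydrogen bond forms, a carbon-carbon bond breaks, a hydrogen-nitrogen bond breaks, a carbon-carbon single bond becomes a double bond, a carbon-nitrogen single bond becomes a double bond and a carbon-carbon double bond becomes a single bond; its fellow members are steps that start from one molecule, from two public data sets, recomputed here. The sorting looks at the changing bonds and at which of them share an atom, at nothing beyond in the molecule; the members hold up to 10 non-hydrogen atoms.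

What does the reactant hold at these atoms? Its carbons C8, C2, C7 and C1 run in one open chain, and N6 is attached to C1 at the end of that chain. C8 is a methylene end, double-bonded to C2. C2 bears an amino group. C7 and C1 each bear a methyl group and one hydrogen. N6 bears a methyl group and H6.

Where does H6 go? It passes from N6 to C8, and the reacting atoms N6, H6, C8, C2, C7 and C1 form a ring of six atoms at the saddle point.

What happens to the bonds between the other reacting atoms? C1-N6 rises to a double bond, C2-C7 rises to a double bond, and C8-C2 drops to a single bond.

What leaves the step? The chain parts into two molecules. N6 and C1 make up the imine `C/[CH:1]=[N:6]\C`, where N6 now bears no hydrogen. The enamine `C/[CH:7]=[C:2](\[CH3:8])N` has C8 as a methyl group holding the former H6.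

Geometries from B3LYP-D3(BJ)/def2-SVP; on them electronic energies in the gas phase, barriers from the minimum at the reactant end of the path. Between M06-2X/def2-TZVP and ωB97M-V/def2-TZVP this step's barrier moves by +1.4 kcal/mol: from 45.0 kcal/mol to 46.4 kcal/mol. The 62 steps of its class computed alike show +1.4 kcal/mol in the median for that change, eight of ten between -0.2 kcal/mol and +2.1 kcal/mol: this step lies inside that span. Here the allowance outweighs the class's median move, +1.4 kcal/mol; what carries over to a next step computed alike is the barrier at M06-2X/def2-TZVP plus the class's median, with an allowance of 1.6 kcal/mol, as an estimate of the barrier at ωB97M-V/def2-TZVP: the sum lay that near in eight of ten or more of the steps counted. Left as it stands, this step's 45.0 kcal/mol at M06-2X/def2-TZVP lies 1.4 kcal/mol from its barrier at ωB97M-V/def2-TZVP; adding the median gives 46.4 kcal/mol and leaves 0.0 kcal/mol: within the allowance. This step belongs to the 62 steps counted.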